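Which atoms make up the ring in which the bonds change? At the saddle point of `[H]/N=[CH:1]\[CH:5]=O.C[CH:7]=[CH2:6]>>[H]/N=[CH:1]\[C@H:7](C)[CH2:6][CH:5]=O` the reacting atoms C1, C5, C6 and C7 form a ring of four atoms. In this step, as in every member of its class, two carbon-carbon bonds form, a carbon-carbon bond breaks and a carbon-carbon double bond becomes a single bond; the members are steps that start from two molecules, all from a public data set and recomputed here. The class takes in which changing bonds share an atom and leaves out all else in a structure; in size the members go up to 10 non-hydrogen atoms.

What are the two molecules? One is a short chain with two carbons at its centre and a heteroatom at each end. C1 carries one hydrogen and a double bond to an imine nitrogen, which bears a hydrogen of its own. C5 carries one hydrogen and a double bond to oxygen, which makes it an aldehyde carbon. The other molecule is propene: C7 carries a methyl group and one hydrogen, C6 is the methylene end, and a double bond joins the two.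

Now, which bonds change? C1-C5, the single bond between the imine carbon and the aldehyde carbon, breaks. C7-C1 forms, joining the methyl-bearing carbon to the imine carbon. C6-C5 forms, joining the methylene end to the aldehyde carbon. C7-C6 drops to a single bond.

And what is new in the product? It is an open chain in which C1 bears C7 in place of C5, C5 bears C6 in place of C1, and C7 is a stereocentre carrying C1, C6, the methyl group and one hydrogen.

In this class two molecules meet at the saddle point; level, geometries and harmonic frequencies: B3LYP-D3(BJ)/def2-SVP, gas phase; both barriers count from the separated molecules. The energy that vibrations keep at absolute zero, the zero-point energy, differs between starting point and saddle point: that difference is added to the electronic barrier. This step has an electronic barrier of 48.6 kcal/mol; with zero-point energy it stands at 49.4 kcal/mol: a correction of +0.8 kcal/mol. 186 steps counted for the class: a median correction of +0.9 kcal/mol, four in five between +0.1 kcal/mol and +1.5 kcal/mol; this step's correction lies inside that range. Adding 0.9 kcal/mol to the electronic barrier of each of these steps gave the one with zero-point energy to within 0.8 kcal/mol in at least four cases in five: the margin to keep. The rule's answer for this step is 49.5 kcal/mol, the calculated barrier 49.4 kcal/mol; they part by 0.1 kcal/mol: inside the margin.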